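Notes to self on the ring closure of `CC[N+:6](=[CH2:4])[O-:3].N#C[C:7](C#N)=[CH2:5]>>CC[N:6]1[CH2:4][C:7](C#N)(C#N)[CH2:5][O:3]1`. The forecaster's first thought on seeing the two structures would have been about matching the partners electronically. The forecaster pictured the dipole as electron rich, with its oxygen O3 expected to carry the greatest share of the occupied frontier density. It reasoned that the two cyano groups on C7 should make the alkene electron poor, and that the accepting character should collect on the unsubstituted end C5. The forecaster inferred that density would flow mainly from O3 into C5, so that this contact should be the tighter of the two at the saddle point. The junction of C4 with C7 was expected to trail, and the forecaster argued that negative charge gathering on C7 would be spread over both cyano groups. The forecaster judged that the climb from the complex should be low, since it thought the alkene to be strongly activated. It reasoned that closing two sigma bonds at the cost of a pi bond and a dipole should release a lot of free energy, and that the transition state would therefore sit early.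

Now the bookkeeping from the drawings, before any numbers. For names, partner A is `[CH2:4]=[N+:6]([O-:3])CC`, which bears O3, C4 and N6, and partner B is `[CH2:5]=[C:7](C#N)C#N`, which bears C5 and C7. Two new bonds are drawn in `CC[N:6]1[CH2:4][C:7](C#N)(C#N)[CH2:5][O:3]1`: C4-C7 forms and O3-C5 forms. C4-N6 drops to a single bond, and C7-C5 drops to a single bond as well. The product ring is five-membered and keeps the ethyl group on nitrogen and both cyano groups on one carbon.

Geometry comes next, one contact at a time. The optimised saddle point has C4-C7 measuring 2.45 Å at the transition state. On that carbon-carbon distance, the forecast of 2.55 Å for C4-C7 is 0.10 Å longer than the calculated value and counts as a hit. For reference, the finished ring shows C4-C7 measuring 1.59 Å at the product end of the path. The oxygen contact is the other thing to check, and the same structure has O3-C5 measuring 1.70 Å at the transition state. The forecast of 1.98 Å for O3-C5 is 0.28 Å longer than the calculated value. At the far end the calculation finds O3-C5 measuring 1.42 Å at the product end of the path.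

Lengths alone do not tell me how much bonding is there, so I want the bond orders too. A convention to remember: by bond order is meant the Wiberg bond order in the IAO basis, by charge the IAO charge, at B3LYP-D3(BJ)/def2-SVP. Between the two new contacts, the bond order of O3-C5 at the transition state, 0.62, is larger than that of C4-C7, 0.23. Put as progress, O3-C5 has made 60% of its change in bond order at the transition state, while C4-C7 has made 23% of its change in bond order. The other three bonds of the ring show a bond order of 1.53 for C4-N6, a bond order of 1.24 for C7-C5 and a bond order of 1.11 for N6-O3. As one figure for the unevenness I note a synchronicity of 0.55 at the transition state. Along the whole route, the path runs in one stage.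

Where does the charge go? As a whole, partner A has given up 0.28 e of charge at the transition state. Atom by atom, O3 goes from a charge of -0.49 e on O3 at the reactant end of the path to a charge of -0.35 e on O3 at the transition state. C7 goes from a charge of -0.10 e on C7 at the reactant end of the path to a charge of -0.20 e on C7 at the transition state. The frontier levels belong in the same paragraph: the gap from the HOMO of partner B to the LUMO of partner A at B3LYP-D3(BJ)/def2-SVP, 8.0 eV, is larger than the gap from the HOMO of partner A to the LUMO of partner B at B3LYP-D3(BJ)/def2-SVP, 3.0 eV.

How far along the path does the saddle point lie? Averaging helps here: on average the two forming bonds stand at 41% of their change in bond order at the transition state. Regarding its position, the blind forecast that the transition state would be early does not hold: the transition state is central.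

Energies come at the end of these notes. The convention for them: the level is ωB97M-V/def2-TZVP//B3LYP-D3(BJ)/def2-SVP in the gas phase and the energies are given in free energy (harmonic, 1 atm), unless something else is named; a barrier is counted from the complex of the two partners. The ring closure comes with a reaction energy in free energy (harmonic, 1 atm) between the minima at the two ends of the path at ωB97M-V/def2-TZVP//B3LYP-D3(BJ)/def2-SVP in the gas phase that comes to -17.3 kcal/mol. For the climb itself the computed profile has a 9.4 kcal/mol barrier in free energy (harmonic, 1 atm) above the complex of the two partners at ωB97M-V/def2-TZVP//B3LYP-D3(BJ)/def2-SVP in the gas phase. As to that height, the blind forecast of 10.0 kcal/mol for the barrier in free energy (harmonic, 1 atm) above the complex of the two partners at ωB97M-V/def2-TZVP//B3LYP-D3(BJ)/def2-SVP in the gas phase lies 0.6 kcal/mol over the calculated value and counts as a hit.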